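`C[c:7]1[cH:9][cH:1]oc(=O)[cH:4]1.FC(F)(F)[C:5]#[CH:6]`

Two bonds have to be made, C4-C5 and C1-C6, as you can read off the reaction as drawn: `C[c:7]1[cH:9][cH:1]oc(=O)[cH:4]1.FC(F)(F)[C:5]#[CH:6]>>C[C:7]1=[CH:9][C@H:1]2OC(=O)[C@@H:4]1[C:5](C(F)(F)F)=[CH:6]2`. The step drawn here, read from left to right, is a Diels-Alder reaction of a 2-pyrone with an alkyne. What are you looking at on the left? The pyrone is a six-membered ring of five carbons and one oxygen, with a carbonyl group on a ring carbon bonded to that oxygen. Its partner is a terminal alkyne carrying a trifluoromethyl group. Where do the reacting atoms sit? C1 is the ring carbon bonded to the ring oxygen, and C4 is the ring carbon bonded to the carbonyl carbon; each bears one hydrogen. C5 bears the trifluoromethyl group, and C6 bears one hydrogen. C7 carries the methyl group and stands between C4 and C9. Does any bond have to be broken? None does, as drawn. C4-C7 and C9-C1 drop to single bonds, C7-C9 rises to a double bond, and the triple bond C5-C6 drops to a double bond. What do you get on the right? One molecule, a bridged bicycle in which the ester group spans C1 and C4. Each of those two carbons carries four different groups, and the drawing fixes both as stereocentres. Electronic energies in the gas phase are used throughout; a reaction energy is the difference between the separate, relaxed molecules of the two sides; both levels are run on one set of geometries, from B3LYP-D3(BJ)/def2-SVP. This step's reaction energy is -41.6 kcal/mol at M06-2X/def2-TZVP and -45.9 kcal/mol at ωB97M-V/def2-TZVP; that is a shift of -4.3 kcal/mol. Among the 389 steps counted for this class, the shift has a median of -4.9 kcal/mol, eight of ten from -5.9 kcal/mol to -4.3 kcal/mol; this step, one of those counted, lies at the upper end of that span. On a further step of the class, the class's rule gives its reaction energy at ωB97M-V/def2-TZVP as the one at M06-2X/def2-TZVP less 4.9 kcal/mol; the margin is 1.0 kcal/mol (how far the span above reaches from its median); such a margin covers the move from one level to the other and says nothing of the error left at the second. On this step: -41.6 kcal/mol less 4.9 kcal/mol gives -46.5 kcal/mol, against -45.9 kcal/mol at ωB97M-V/def2-TZVP, 0.6 kcal/mol away, inside the margin.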